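In the step `C[C:6](=[CH2:9])[N-:3][N+:1]#[C:5]C1OCCO1>>C[C:6]1=[N:3][N:1]=[C:5](C2OCCO2)[CH2:9]1`, a methyl group sits on C6, next to the methylene end C9, and a dioxolanyl group sits on C5, at the other end of the chain. The chain carries formal charges: N3 is negative, and N1, triply bonded to C5, is positive.

As drawn, from left to right, this step is a 1,5-electrocyclisation of an N-vinyl nitrile imine.

The product holds a five-membered ring with both nitrogen atoms in it. The drawing has one new bond, C5-C9, and no broken bond. Three other bonds are redrawn: C5-N1 is triple on the left and double on the right, C6-C9 is double and then single, and N3-C6 is single and then double. N3-N1 is drawn single on both sides.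

Three questions are open. Does either end of the chain change its charge on the way to the saddle point? How far has the new bond come there? How high is the climb, and where does the step end?

Bond orders are Wiberg bond orders in the IAO basis and charges are IAO charges, at B3LYP-D3(BJ)/def2-SVP. For the methylene end, the calculation finds C9 with a charge of -0.37 e at the reactant end of the path and C9 with a charge of -0.37 e at the transition state. The other end of the chain has C5 with a charge of -0.08 e at the reactant end of the path and C5 with a charge of 0.00 e at the transition state.

The optimised geometry has a C5-C9 distance of 2.41 Å, set beside a C5-C9 distance of 1.50 Å at the product end of the path. C5-C9 has made 25% of its change in bond order at the transition state, with a bond order of 0.31 for C5-C9. The three redrawn bonds stand at a bond order of 1.29 for N3-C6, a bond order of 2.03 for C5-N1 and a bond order of 1.55 for C6-C9, and the nitrogen-nitrogen link has a bond order of 1.36 for N3-N1. The saddle point is early, and the path has a single stage.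

Now the energies. The level is ωB97M-V/def2-TZVP//B3LYP-D3(BJ)/def2-SVP in the gas phase and the energies are given in electronic energy, unless something else is named; a barrier is counted from the reactant at its lowest located minimum. The step has to pass a 13.7 kcal/mol barrier at ωB97M-V/def2-TZVP//B3LYP-D3(BJ)/def2-SVP in the gas phase, in electronic energy, above the reactant at its lowest located minimum. It ends with a reaction energy of -51.6 kcal/mol at ωB97M-V/def2-TZVP//B3LYP-D3(BJ)/def2-SVP in the gas phase, in electronic energy, between the reactant and the product, each at its lowest located minimum.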